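A: I have a molecule with formal charges on a sulfur and on a silicon right next to it; what can I read from its structures alone, and what becomes of it?

B: Let us take it slowly and start with the groups on the reacting atoms, as drawn: `CC(C)(c1cccc(Cl)c1)[S@@H+:1][SiH2-:5]>>CC(C)(c1cccc(Cl)c1)[S:1][SiH3:5]`.

The step drawn here, read from left to right, is a shift of a hydrogen from sulfur to silicon in the Lewis adduct of a silylene with a single thiol molecule, the second half of the insertion into the S-H bond, computed in the gas phase.

On the left stands one molecule, `CC(C)([SH+:1][SiH2-:5])c1cccc(Cl)c1`, and it carries two formal charges: plus on S1 and minus on Si5. These two charged atoms are directly bonded to each other. S1 has three bonds, to H1, to Si5 and to a carbon that bears no hydrogen. That carbon carries two methyl groups and a phenyl ring, and the ring has a chlorine meta to the point of attachment. Si5 has three bonds on this side: the one to S1 and one to each of two hydrogens.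

On the right stands again one molecule, `CC(C)([S:1][SiH3:5])c1cccc(Cl)c1`, made of the same atoms, and it has no formal charge at all. Here S1 has two bonds and Si5 has four, and H1 is now one of three hydrogens on silicon. The silicon end is therefore a silyl group attached to sulfur.

Exactly one new bond appears on the product side: Si5-H1 forms, between the silicon and the hydrogen that started on sulfur. Exactly one bond is gone: S1-H1 breaks. Both formal charges vanish in the same step.

In this class one molecule becomes another; each reaction energy is the difference between the reactant and the product, each at its lowest located minimum: what the product side has, less what the reactant side has; a single level serves throughout, B3LYP-D3(BJ)/def2-SVP in the gas phase, for geometries and harmonic frequencies too; each species counts as an ideal gas at 1 atm, 298.15 K; what is called the entropy term is minus the temperature times the change of entropy: plus where entropy is lost, minus where it is gained.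

This step has an electronic reaction energy of -42.9 kcal/mol; in free energy it stands at -41.4 kcal/mol: a correction of +1.5 kcal/mol.

The entropy term alone comes to +0.9 kcal/mol: as many molecules leave as entered, and what changes is mostly vibration; beside the entropy term stands +0.6 kcal/mol of zero-point energy and thermal enthalpy.

Leaving the class aside and counting all 17,607 computed steps in which one molecule becomes another, none larger than 26 non-hydrogen atoms, +0.1 kcal/mol is the median correction, and from -1.6 kcal/mol to +3.1 kcal/mol lie four in five; for any such step of a class not counted here the rule by the count of molecules lets the electronic reaction energy stand as the estimate; margin 3.0 kcal/mol.

In this one class 141 steps are counted: median correction +1.3 kcal/mol, four fifths of them between +0.5 kcal/mol and +2.2 kcal/mol; this step's own correction lies inside that range.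

For a further step of the class: add 1.3 kcal/mol to its electronic reaction energy to obtain the one in free energy; margin 0.9 kcal/mol, and at least four in five of the counted corrections lie that near the median; both margins are on the correction between the two kinds of energy, neither on the level's own error; a class whose margin is over half of its median (0.9 kcal/mol on 1.3 kcal/mol) settles the correction's sign in four cases of five and leaves its size between +0.5 kcal/mol and +2.2 kcal/mol: the sign carries over, the amount does not.

This step by the count of molecules: -42.9 kcal/mol unchanged, against -41.4 kcal/mol from the calculation, a gap of 1.5 kcal/mol, inside the count's margin of 3.0 kcal/mol.

With the class's median instead, -42.9 kcal/mol plus 1.3 kcal/mol makes -41.6 kcal/mol, 0.2 kcal/mol away from the computed -41.4 kcal/mol, inside the class's margin of 0.9 kcal/mol; the nearer estimate is the class's.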